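`C[C:3]1=[CH:9][C@H:7](Br)[O:6]1>>C[C:3](/[CH:9]=[CH:7]\Br)=[O:6]`

`C[C:3]1=[CH:9][C@@H:7](F)[O:6]1>>C[C:3](/[CH:9]=[CH:7]\F)=[O:6]`

One class holds both reactions shown: taken from left to right as drawn, either one is a four-electron ring opening of a 2H-oxete.

Swap the bromine on C7 for fluorine and the bromo member becomes the fluoro member; that is the single change between them, on the left-hand side and the right-hand side alike, except that the two oxetes are drawn with opposite configurations at C7, which makes no difference to the energies. The left-hand side of each reaction is a four-membered ring of one oxygen and three carbons, with a methyl group on one ring carbon and the halogen on another. The right-hand side is an open chain: a methyl ketone whose carbonyl carbon carries a two-carbon vinyl arm ending in the halogen. In both members the O6-C7 bond breaks. The O6-C3 bond rises to a double bond, the C9-C7 bond rises to a double bond, and the C3-C9 bond drops to a single bond. The halogen sits directly on C7, one of the atoms whose bonds change, on each side of the reaction.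

Both reaction energies are defined alike: the difference between the reactant and the product, each at its lowest located minimum, with the left-hand side subtracted; neither the kind of energy nor the medium changes: each number is an electronic reaction energy in the gas phase; two reaction energies within 1.0 kcal/mol of each other are too close to call; otherwise the more negative one is named as the lower; the four numbers rest on the structures optimised at B3LYP-D3(BJ)/def2-SVP.

At M06-2X/def2-TZVP the reaction energy of the bromo member is -20.7 kcal/mol and that of the fluoro member -19.3 kcal/mol; the two differ by 1.4 kcal/mol, with the bromo member the lower.

The bromo member's reaction energy at ωB97M-V/def2-TZVP amounts to -20.4 kcal/mol, the fluoro member's to -19.4 kcal/mol: a difference of 1.0 kcal/mol, too close to call.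

The difference, the fluoro member's reaction energy less the bromo member's, is what a formal exchange would cost or give: the fluoro member's reaction forwards together with the bromo member's backwards.

Putting ωB97M-V/def2-TZVP in place of M06-2X/def2-TZVP shifts the bromo member's reaction energy by +0.3 kcal/mol and the fluoro member's by -0.1 kcal/mol; that takes the difference from +1.4 kcal/mol to +1.0 kcal/mol: a change of 0.4 kcal/mol.

The count for this class covers 368 pairs built from 264 reactions: this change of level shifts a reaction energy by 0.3 kcal/mol and the difference within a pair by 0.4 kcal/mol, median sizes; in eight pairs out of ten the difference changes by at most 0.8 kcal/mol; 296 pairs can be ranked at M06-2X/def2-TZVP, and at ωB97M-V/def2-TZVP the ranking is unchanged in 280, reversed in none and lost, as too close, in 16; this pair is part of that count.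

If the pair is a new one of this class, take the difference at ωB97M-V/def2-TZVP to be its value at M06-2X/def2-TZVP: within 0.8 kcal/mol of that value eight times out of ten; the ranking is kept in 280 of 296 ranked pairs; in this class one reaction energy alone shifts no more than a difference changes: 0.3 kcal/mol against 0.4 kcal/mol in the median; the accuracy of either level is not what these counts test.

In this pair the difference changes by 0.4 kcal/mol, within the rule's 0.8 kcal/mol; at M06-2X/def2-TZVP the lower reaction energy belongs to the bromo member; at ωB97M-V/def2-TZVP the call is too close.

How often such an estimate holds was counted on some computed cases of the class; for further cases it may hold less often.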